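The question is what happens in the step `CC(=O)[C:1]#[N+:2][S-:9].CC[C:8](C1CC1)=[O:5]>>CC[C@@:8]1(C2CC2)[S:9][N:2]=[C:1](C(C)=O)[O:5]1` to the bonds C1-O5 and S9-C8, which have to be made, and to C1-N2 and O5-C8, which change their order.

As drawn, from left to right, this step is a 1,3-dipolar cycloaddition of a nitrile sulfide to a carbonyl group.

The nitrile sulfide `CC(=O)[C:1]#[N+:2][S-:9]` has three reacting atoms in a row: C1, N2 and S9. C1 carries an acetyl group and is joined to N2 by a triple bond as drawn. N2 bears the formal positive charge and has no substituent beyond C1 and S9. S9 is the terminal atom and bears the formal negative charge. The other molecule, `CC[C:8](=[O:5])C1CC1`, is a ketone. Its carbonyl carbon C8 carries an ethyl group and a cyclopropyl group, and it is joined to O5 by a double bond. Neither C8 nor O5 bears a formal charge, and C8 has no hydrogen on it.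

The two outer atoms of the nitrile sulfide, C1 and S9, are the ones that meet the carbonyl group. C1-O5 forms, joining the acetyl-bearing carbon to the carbonyl oxygen. S9-C8 forms, joining the terminal sulfur to the carbonyl carbon. C1-N2 drops from a triple bond to a double bond, and O5-C8 drops to a single bond. S9 stays bonded to N2 on both sides of the arrow, and no bond inside the acetyl, ethyl or cyclopropyl groups changes.

New in `CC[C@:8]1(C2CC2)[O:5][C:1](C(C)=O)=[N:2][S:9]1` is a five-membered ring of C8, S9, N2, C1 and O5, with both formal charges gone. C8 now bears O5 and S9 beside its ethyl and cyclopropyl groups, and it is a stereocentre drawn with one configuration.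

Counted from the separated molecules; in this class two molecules meet at the saddle point; all at B3LYP-D3(BJ)/def2-SVP in the gas phase, the geometries and harmonic frequencies too.

The energy that vibrations keep at absolute zero, the zero-point energy, differs between starting point and saddle point: that difference is added.

4.3 kcal/mol in electronic energy, 5.3 kcal/mol with zero-point energy: a correction of +1.0 kcal/mol.

42 reactions of the class are counted: their median correction is +1.2 kcal/mol, and four of five run from +0.9 kcal/mol to +1.8 kcal/mol.

For a further reaction of the class: its electronic barrier plus 1.2 kcal/mol, margin 0.6 kcal/mol: enough in at least four of five counted reactions.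

Here: 4.3 kcal/mol plus 1.2 kcal/mol makes 5.5 kcal/mol, against 5.3 kcal/mol computed: 0.2 kcal/mol apart, inside the margin.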